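In `OCC#[C:8][C:1]#[N:4]>>OCC#[C:8][N+:4]#[C-:1]`, the bond to be made is C8-N4 and the bond to be broken is C8-C1. What changes in this step is this: a carbon-nitrogen bond forms and a carbon-carbon bond breaks; the class of this step holds steps that start from one molecule, taken from two public data sets and computed anew, that share one pattern of such changes with it. Of a structure only the changing bonds, and which of them have an atom in common, decide on membership; 10 non-hydrogen atoms is the largest member's size.

The reactant is a short open chain: a hydroxymethyl group stands on one carbon of a carbon-carbon triple bond, and a cyano group stands on the other carbon of that bond, which is C8. As drawn, C8 has two neighbours, its triple-bond partner and C1, and bears no hydrogen. C1 is the carbon of the cyano group, with C8 and N4 as its neighbours, and it also bears no hydrogen. N4 is the terminal atom of the chain, joined to C1 by a triple bond. The reactant carries no formal charge on any atom. The hydroxyl oxygen lies three bonds from C8. At the saddle point, C8, C1 and N4 form a ring of three atoms. In the product, C8 is bonded to N4, which has C8 and C1 as its neighbours and bears a formal positive charge; C1 is the terminal atom, bonded to N4 alone and bearing a formal negative charge, and the cyano group has become an isocyano group.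

Counted from the minimum at the reactant end of the path: electronic energies, gas phase, geometries from B3LYP-D3(BJ)/def2-SVP throughout. At M06-2X/def2-TZVP this step's barrier is 63.0 kcal/mol, at ωB97M-V/def2-TZVP 62.6 kcal/mol: a move by -0.4 kcal/mol. Over 297 steps of the class, computed alike, that change has a median of -0.6 kcal/mol; its middle eight tenths run from -1.4 kcal/mol to +2.3 kcal/mol: this step lies inside that span. The class's median move, -0.6 kcal/mol, is smaller than the allowance, so it is the allowance that counts; the barrier at ωB97M-V/def2-TZVP of a next step computed alike is estimated by its barrier at M06-2X/def2-TZVP with the class's median added, give or take 2.9 kcal/mol: of the steps counted, eight of ten or more bear that out. Taken as it is, this step's barrier at M06-2X/def2-TZVP misses the one at ωB97M-V/def2-TZVP by 0.4 kcal/mol; the sum with the median, 62.4 kcal/mol, is 0.2 kcal/mol off, within the allowance. The 297 steps counted include this step.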